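Groups first, straight off the drawing of `CC(C)[C@:7]1(C(F)(F)F)[CH2:6][C:1](=O)[O:3]1>>CC(C)[C:7](C(F)(F)F)=[CH2:6].O=[C:1]=[O:3]`: C7 carries an isopropyl group and a trifluoromethyl group, C6 beside it is a methylene carbon with two hydrogens, and C1 is a carbonyl carbon. The step drawn here, read from left to right, is a loss of carbon dioxide from a beta-lactone ([2+2] cycloreversion to an alkene). The reactant `CC(C)[C@:7]1(C(F)(F)F)[CH2:6][C:1](=O)[O:3]1` has a ring of four members, C7, C6, C1 and O3, with the carbonyl oxygen on C1 outside the ring. C7 is the one stereocentre in the drawing, and O3 is the ring oxygen between C7 and C1. Two bonds break, C6-C1 and C7-O3, and they are opposite sides of the ring. C6-C7 rises to a double bond. O3-C1 rises to a double bond as well. The alkene `[CH2:6]=[C:7](C(C)C)C(F)(F)F` has C6 as its methylene end and C7 as its other alkene carbon, and the stereocentre at C7 is gone. The second product, `O=[C:1]=[O:3]`, is carbon dioxide, with C1 at its centre and O3 as one of its two oxygens. Every barrier is taken from the reactant at its lowest located minimum; every barrier here is an electronic energy at B3LYP-D3(BJ)/def2-SVP; nothing was optimised in a solvent model: the gas-phase geometries are kept, and the energy in such a model is computed on them as they are. For this step a barrier of 39.1 kcal/mol in the gas phase stands beside one of 38.4 kcal/mol in a conductor-like polarizable continuum model of toluene: a change of -0.7 kcal/mol. Among the steps counted for the class, 172 in all, this change of medium moves the barrier by -2.1 kcal/mol in the median; -3.5 kcal/mol to -0.3 kcal/mol covers eight of ten steps; this step belongs to those counted and lies within that span. When a further step of the class is taken up, take 2.1 kcal/mol off the value in the gas phase, and the result estimates that step's barrier in the conductor-like model of toluene; that estimate has a margin of 1.8 kcal/mol, the span's greatest distance from the median; that margin is on the change of medium alone; at 1.8 kcal/mol the margin is over half of the median's 2.1 kcal/mol: the rule says which way the barrier shifts rather than how far. Worked through for this step, 39.1 kcal/mol less 2.1 kcal/mol equals 37.0 kcal/mol; in the conductor-like model of toluene the calculation finds 38.4 kcal/mol; the gap, 1.4 kcal/mol, lies inside the margin; the barrier in the gas phase, left as it is, lies 0.7 kcal/mol from the value computed in the conductor-like model of toluene: nearer than the rule's estimate.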